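Start with what you can read off the drawing: `C[N-:6][N+:4]#[C:5]c1ccc([N+](=O)[O-])cc1.Br[C:1]#[CH:3]>>C[n:6]1[n:4][c:5](-c2ccc([N+](=O)[O-])cc2)[c:1](Br)[cH:3]1`. On the left, N6 carries a methyl group and a negative formal charge, N4 carries the positive one, and C5 carries a nitrophenyl ring. In the other molecule, C1 carries bromine and C3 a hydrogen.

What has to happen? C5-C1 forms and N6-C3 forms. The product is drawn with a five-membered ring. As drawn, from left to right, this step is a 1,3-dipolar cycloaddition of a nitrile imine to an alkyne.

How high should the climb be? The nitro group was thought to make the dipole a better acceptor of electrons. The forecaster reasoned that C5 meeting the bromine on C1 would push the barrier up. It also reasoned that the reactive dipole would keep the barrier in check. And the energy set free? The forecaster expected a strongly downhill step, since two pi bonds would be traded for two sigma bonds.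

Now for the calculation, and the convention comes first: unless something else is named, an energy here is an electronic energy at ωB97M-V/def2-TZVP on geometries from B3LYP-D3(BJ)/def2-SVP in the gas phase, and a barrier is counted from the separated molecules. For this step the calculation finds a barrier of 6.0 kcal/mol in electronic energy above the separated molecules at ωB97M-V/def2-TZVP//B3LYP-D3(BJ)/def2-SVP in the gas phase. The blind forecast of 13.0 kcal/mol for the barrier in electronic energy above the separated molecules at ωB97M-V/def2-TZVP//B3LYP-D3(BJ)/def2-SVP in the gas phase came out 7.0 kcal/mol too high.

From where do you count, though? Everything so far starts from the two molecules apart. But the two partners can also meet first, and that gives a starting point of its own. On that footing you get a barrier of 12.3 kcal/mol in electronic energy above the complex of the two partners at ωB97M-V/def2-TZVP//B3LYP-D3(BJ)/def2-SVP in the gas phase. How far apart do the two starting points lie at the level of the geometries? Counted from the complex of the two partners the barrier in electronic energy at B3LYP-D3(BJ)/def2-SVP in the gas phase is 7.2 kcal/mol higher than counted from the separated molecules. Keep basis-set superposition in mind: with a double-zeta basis, partners that sit close use each other's basis functions, so the complex and the saddle point both come out a few kcal/mol too low relative to the separated molecules.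

Now hold the geometries still and change only the method for the energy. The barrier in electronic energy above the separated molecules in the gas phase, always with the saddle point and the minima on both sides as optimised at B3LYP-D3(BJ)/def2-SVP, comes to 4.1 kcal/mol at B3LYP-D3(BJ)/def2-SVP, 2.4 kcal/mol at B3LYP-D3(BJ)/6-31G(d), 6.2 kcal/mol at M06-2X/6-31G(d), 8.5 kcal/mol at ωB97X-D/def2-TZVP and 6.0 kcal/mol at ωB97M-V/def2-TZVP. Take the changes one at a time: going from B3LYP-D3(BJ)/def2-SVP to B3LYP-D3(BJ)/6-31G(d)//B3LYP-D3(BJ)/def2-SVP, in electronic energy in the gas phase, lowers the barrier, counted from the separated molecules, by 1.7 kcal/mol. In the next comparison, going from B3LYP-D3(BJ)/def2-SVP to M06-2X/6-31G(d)//B3LYP-D3(BJ)/def2-SVP, in electronic energy in the gas phase, raises the barrier, counted from the separated molecules, by 2.1 kcal/mol. The third comparison runs the same way: going from B3LYP-D3(BJ)/def2-SVP to ωB97X-D/def2-TZVP//B3LYP-D3(BJ)/def2-SVP, in electronic energy in the gas phase, raises the barrier, counted from the separated molecules, by 4.4 kcal/mol.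

Last, surround the molecules with a continuum. What happens to the barrier? Going from the gas phase to a conductor-like polarizable continuum model of acetonitrile at B3LYP-D3(BJ)/def2-SVP, in electronic energy, raises the barrier, counted from the separated molecules, by 1.6 kcal/mol, while going from the gas phase to the SMD (solvation model based on density) continuum model of acetonitrile at B3LYP-D3(BJ)/def2-SVP, in electronic energy, moves the barrier, counted from the separated molecules, by 0.8 kcal/mol, which counts as about the same. Ask the same question of the other medium: going from the gas phase to a conductor-like polarizable continuum model of toluene at B3LYP-D3(BJ)/def2-SVP, in electronic energy, moves the barrier, counted from the separated molecules, by 0.9 kcal/mol, which counts as about the same, and going from the gas phase to the SMD (solvation model based on density) continuum model of toluene at B3LYP-D3(BJ)/def2-SVP, in electronic energy, moves the barrier, counted from the separated molecules, by 0.5 kcal/mol, which counts as about the same.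

Where does the step lead? The calculation arrives at a -120.7 kcal/mol reaction energy in electronic energy between the separate, relaxed molecules of the two sides at ωB97M-V/def2-TZVP//B3LYP-D3(BJ)/def2-SVP in the gas phase. The blind forecast of -72.0 kcal/mol for the reaction energy in electronic energy between the separate, relaxed molecules of the two sides at ωB97M-V/def2-TZVP//B3LYP-D3(BJ)/def2-SVP in the gas phase came out 48.7 kcal/mol too high. Next comes a -114.4 kcal/mol reaction energy in electronic energy between the minima at the two ends of the path at ωB97M-V/def2-TZVP//B3LYP-D3(BJ)/def2-SVP in the gas phase, and beside it stands a -109.7 kcal/mol reaction energy in electronic energy between the minima at the two ends of the path at B3LYP-D3(BJ)/def2-SVP in the gas phase.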